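The bonds to be made and broken can be read from the labelled drawing: `CC(=O)/[CH:3]=[N+:7](/C)[O-:4].C[Se][CH:5]=[CH2:6]>>C[Se][C@@H:5]1[O:4][N:7](C)[C@H:3](C(C)=O)[CH2:6]1`. As drawn, from left to right, this step is a 1,3-dipolar cycloaddition of a nitrone to an alkene. Two bonds form: C3-C6 is a new bond between the nitrone carbon and the methylene end of the alkene, and O4-C5 is a new bond between the nitrone oxygen and the alkene carbon that carries selenium. In the nitrone, C3-N7 drops to a single bond; in the alkene, C6-C5 drops to a single bond. The left side holds two molecules. In the nitrone, C3 carries one hydrogen and an acetyl group, N7 carries a methyl group and the positive formal charge, and O4 carries the negative formal charge. Its partner is methyl vinyl selenide, in which C5 carries one hydrogen and the methylseleno group, and C6 carries two hydrogens. The right side is one neutral molecule, an isoxazolidine: a saturated five-membered ring that runs C3, N7, O4, C5, C6 and back to C3. In this ring C3 and C5 are stereocentres, each drawn with a defined configuration. Electronic energies in the gas phase are used throughout; by reaction energy is meant the difference between the separate, relaxed molecules of the two sides; one set of geometries, optimised at B3LYP-D3(BJ)/def2-SVP, serves both levels. From B3LYP/def2-SVP to B3LYP-D3(BJ)/def2-SVP this step's reaction energy goes from -20.1 kcal/mol to -28.5 kcal/mol: a shift of -8.4 kcal/mol. In this class, with 482 steps counted, the shift has its median at -7.4 kcal/mol; -9.0 kcal/mol to -6.1 kcal/mol holds eight of ten; this step, one of those counted, lies inside that span. With a further step of this class in hand, take 7.4 kcal/mol off its reaction energy at B3LYP/def2-SVP to estimate the one at B3LYP-D3(BJ)/def2-SVP, allowing 1.6 kcal/mol, as far as that span reaches from the median; that margin is on the change of level alone. This step by the rule: -20.1 kcal/mol less 7.4 kcal/mol comes to -27.5 kcal/mol; at B3LYP-D3(BJ)/def2-SVP the calculation gives -28.5 kcal/mol; the difference, 1.0 kcal/mol, is inside the margin.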